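In `C[S@@:3]([CH2:4][C:8](Br)=[CH2:6])=[O:2]>>C[S:3][O:2][CH2:6][C:8](Br)=[CH2:4]`, one bond has to be made, C6-O2, and one has to be broken, C4-S3. As drawn, from left to right, this step is a [2,3]-sigmatropic rearrangement of an allylic sulfoxide or selenoxide (the Mislow-Evans type). The reactant, `[CH2:6]=[C:8](Br)[CH2:4][S@:3](C)=[O:2]`, is an open-chain sulfoxide, neutral as drawn. Its sulfur, S3, is drawn as a stereocentre with a defined configuration and carries three substituents: a methyl group, the oxygen O2 through a double bond, and the methylene carbon C4. C4 bears two hydrogens and links S3 to C8. C8 carries a bromine atom and is joined by a double bond to the terminal methylene carbon C6, which also bears two hydrogens. The three carbons C4, C8 and C6 therefore make up the allyl unit, with the bromine on its middle carbon. The methyl group on S3 and the bromine on C8 stay attached throughout, and their bonds are absent from the list of changes. The new bond C6-O2 joins the oxygen to one end of the allyl unit, and C4-S3 is lost at the other end. In the same step, C8-C4 rises to a double bond, C6-C8 drops to a single bond, and S3-O2 drops to a single bond. At the saddle point, the reacting atoms S3, O2, C6, C8 and C4 form a ring of five atoms. What is new in the product, `[CH2:4]=[C:8](Br)[CH2:6][O:2][S:3]C`, a sulfenate ester, is the link from S3 through O2 to C6: S3 now bears the methyl group and O2, and C4 is the terminal methylene carbon of the double bond to C8. Gas phase, electronic energies, barriers from the reactant at its lowest located minimum; the geometries come from B3LYP-D3(BJ)/def2-SVP. This step's barrier reads 13.9 kcal/mol at B3LYP/def2-SVP and 13.8 kcal/mol at B3LYP-D3(BJ)/def2-SVP, a move by -0.1 kcal/mol. Eight of ten of the 114 steps of its class computed alike show a move between -1.5 kcal/mol and +0.1 kcal/mol, with a median of -0.8 kcal/mol: this step lies inside that span. Add the class's median to a barrier at B3LYP/def2-SVP: in eight of ten or more of these steps the sum lay within 0.9 kcal/mol of the barrier at B3LYP-D3(BJ)/def2-SVP; on a next step of the class allow for as much. This step's own sum, 13.1 kcal/mol, misses its barrier at B3LYP-D3(BJ)/def2-SVP by 0.7 kcal/mol: within the allowance; without the median added the miss is 0.1 kcal/mol; this step is one of the 114 steps counted. On the same geometries the more reliable ωB97M-V/def2-TZVP gives this step a barrier of 26.6 kcal/mol.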